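Begin with the groups on the reacting atoms, which you can read straight off the drawing: `CC(=O)[N-:5][N+:4](C)=[CH2:6].CCOC(=O)[C:3]#[CH:9]>>CCOC(=O)[C:3]1=[CH:9][N:5](C(C)=O)[N:4](C)[CH2:6]1`. As drawn, from left to right, this step is a 1,3-dipolar cycloaddition of an azomethine imine to an alkyne. What does the azomethine imine `[CH2:6]=[N+:4](C)[N-:5]C(C)=O` carry? Its N4 bears a methyl group and the formal positive charge, and a double bond joins it to C6, a methylene end. N5, bonded to N4, bears the formal negative charge and an acetyl group. And the alkyne `[CH:9]#[C:3]C(=O)OCC`? Its C3 bears the ethyl ester group, and C9, at the other end of the triple bond, bears one hydrogen. Which bonds change? Two bonds form: C6-C3 is one new bond, and N5-C9 is the other. C6-N4 drops to a single bond, and C3-C9 drops from a triple bond to a double bond. What is new in the product `CCOC(=O)[C:3]1=[CH:9][N:5](C(C)=O)[N:4](C)[CH2:6]1`? You now have a five-membered ring with neutral nitrogens, in which C3 bears the ester group, C9 its hydrogen, N5 the acetyl group, N4 the methyl group and C6 two hydrogens. In this class two molecules meet at the saddle point; its barriers here are measured from the separated molecules, at B3LYP-D3(BJ)/def2-SVP, on that level's own geometries and harmonic frequencies, each gas ideal at 1 atm, 298.15 K. To reach a free energy of activation the electronic barrier is corrected for zero-point energy, for thermal enthalpy and, through minus the temperature times its change, for entropy. A barrier of 15.5 kcal/mol in free energy stands beside this step's electronic barrier of 2.0 kcal/mol: the correction is +13.5 kcal/mol. +12.8 kcal/mol is the entropy term by itself: where two molecules moved and turned freely, one unit does so at the saddle point, and the rest has become vibration. Over 392 counted steps of the class: a median correction of +13.9 kcal/mol, +12.7 kcal/mol to +15.4 kcal/mol for four in five; this step's correction lies inside that range. For a further step of the class: its electronic barrier plus 13.9 kcal/mol, margin 1.5 kcal/mol: enough in at least four of five counted steps. 2.0 kcal/mol plus 13.9 kcal/mol makes 15.9 kcal/mol; computed: 15.5 kcal/mol; the gap, 0.4 kcal/mol, lies inside the margin.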